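How does this reaction run from one end of its path to the other: `C/[N+:9]([O-:3])=[CH:7]/C1CC1.COC[N:8]=[CH2:2]>>COC[N:8]1[C@@H:7](C2CC2)[N:9](C)[O:3][CH2:2]1`?

Start with the bonds that have to be made, because they are the easiest thing to read from the drawing. C7-N8 forms and O3-C2 forms. Compare the labels on the two sides of the arrow and you will find those two new bonds. No bond is drawn as breaking outright, yet two drawn double bonds change. C7-N9 drops to a single bond. N8-C2 drops to a single bond as well.

The step drawn here, read from left to right, is a 1,3-dipolar cycloaddition of a nitrone to an imine.

Now take each partner in turn, slowly. In the nitrone, `C/[N+:9]([O-:3])=[CH:7]/C1CC1`, N9 carries a formal plus charge and O3 a formal minus charge, and N9 also holds a methyl group. C7 is double-bonded to N9 and bears one hydrogen and a cyclopropyl ring. In the imine, `COC[N:8]=[CH2:2]`, N8 is double-bonded to C2, a methylene end, and N8 carries the methoxymethyl group.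

Next, trace the new ring with your finger: N8 to C7, C7 to N9, N9 to O3, O3 to C2, and C2 back to N8. The drawn product, `COCN1CON(C)[C@@H]1C1CC1`, therefore holds a ring of five atoms. Both formal charges are gone from it, and the cyclopropyl ring stays on as a substituent. The transition state of this path has the exo shape.

Two conventions come in now, and they serve for the rest of the answer. Unless the sentence names something else, read every energy as electronic energy at B3LYP-D3(BJ)/def2-SVP in the gas phase and every barrier as measured from the complex of the two partners. Also, bond orders are Wiberg bond orders in the IAO basis and charges are IAO charges.

Let us walk the path from the reactant end. Take the two pairs of atoms, C7 with N8 and O3 with C2. Where do they stand on the climb? The point at 25% of the stretch of the path in which the bonds change has an electronic energy at B3LYP-D3(BJ)/def2-SVP in the gas phase of 13.0 kcal/mol above the complex of the two partners, with 2.49 Å for C7-N8 (bond order 0.10), 2.20 Å for O3-C2 (0.19).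

Where does the transition state lie? The transition state is reached at 56% of the stretch of the path in which the bonds change.

How far have the bond changes come there? Judged by how far the bond changes have come at the transition state, 45% on average (under 40% early, over 60% late), the transition state is central; the per cent of the stretch says where it lies on the way, which is another measure.

And how high is that point? The path has a barrier that comes to 20.8 kcal/mol in electronic energy above the complex of the two partners at B3LYP-D3(BJ)/def2-SVP in the gas phase. Beside it stands a barrier that comes to 22.0 kcal/mol in electronic energy above the complex of the two partners at ωB97M-V/def2-TZVP//B3LYP-D3(BJ)/def2-SVP in the gas phase. The path runs in one stage.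

Then look once more at C7-N8 and O3-C2, now on the descent. The point at 97% of the stretch of the path in which the bonds change has an electronic energy at B3LYP-D3(BJ)/def2-SVP in the gas phase of 4.4 kcal/mol below the complex of the two partners, with 1.64 Å for C7-N8 (bond order 0.86), 1.47 Å for O3-C2 (0.92).

From the point at 97% of that stretch the energy has 7.4 kcal/mol yet to fall to the minimum at the product end of the path. The step as a whole comes out with a reaction energy of -11.8 kcal/mol in electronic energy between the minima at the two ends of the path at B3LYP-D3(BJ)/def2-SVP in the gas phase.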